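What can be read off the drawings before anything is calculated? The 3-fluorophenyl member is `Fc1cccc([N:8]=[N+:9]=[N-:4])c1.N#C[C:7]#[C:5]C#N>>N#C[c:7]1[n:8](-c2cccc(F)c2)[n:9][n:4][c:5]1C#N`, and the trimethylsilyl member is `C[Si](C)(C)[N:8]=[N+:9]=[N-:4].N#C[C:7]#[C:5]C#N>>C[Si](C)(C)[n:8]1[n:9][n:4][c:5](C#N)[c:7]1C#N`. In both drawings, C7 and C5 each carry a cyano group, and the azide chain runs N8, N9, N4. N8-C7 and N4-C5 form in both. Each product holds a five-membered ring with three nitrogens. The one change sits on N8, an atom that gains a bond: an aryl ring with a meta fluorine in one member, a silicon atom bearing three methyl groups in the other.

What should that change do? The forecaster reasoned that the two cyano groups would leave the alkyne short of electrons and that donation from the azide would matter. It argued that silicon would raise the donor orbital of the azide, while the meta fluorine would lower it slightly. The forecaster expected the aryl azide to give up ring conjugation on bending at N8 and to pay extra distortion energy for it. The forecaster thought the trimethylsilyl azide would have no such conjugation to lose. It also expected a penalty from the trimethylsilyl group beside the cyano group on C7. The forecaster concluded that the trimethylsilyl member would have the lower barrier and it put a figure on the gap.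

What follows is electronic energy at ωB97M-V/def2-TZVP on geometries from B3LYP-D3(BJ)/def2-SVP in the gas phase, with each barrier counted from the separated molecules, wherever nothing else is named. On the ranking of the two members, the blind forecast that the trimethylsilyl member would have the lower barrier holds: the barrier in electronic energy above the separated molecules at ωB97M-V/def2-TZVP//B3LYP-D3(BJ)/def2-SVP in the gas phase for the 3-fluorophenyl member, 16.9 kcal/mol, is higher than that for the trimethylsilyl member, 15.1 kcal/mol. How far apart do the two barriers stand? The barrier in electronic energy above the separated molecules at ωB97M-V/def2-TZVP//B3LYP-D3(BJ)/def2-SVP in the gas phase of the 3-fluorophenyl member lies 1.8 kcal/mol above that of the trimethylsilyl member. The blind forecast of 2.0 kcal/mol for the gap by which the trimethylsilyl member would lie below the other, both barriers taken in electronic energy above the separated molecules at ωB97M-V/def2-TZVP//B3LYP-D3(BJ)/def2-SVP in the gas phase, came out 0.2 kcal/mol too large, which counts as a hit.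

What has to be known next is how far each forming bond has come at each transition state, beginning with N8-C7, the bond on the atom that carries the changed group. The bond orders are of Wiberg's kind, in the IAO basis, at B3LYP-D3(BJ)/def2-SVP. Across the pair, the two members are about the same in the mean share of their change in bond order that the two forming bonds have made, the share of its change in bond order that N8-C7 has made and the share of its change in bond order that N4-C5 has made, all at the transition state. Inside the 3-fluorophenyl member, N8-C7 and N4-C5 are about equally far along at the transition state of the 3-fluorophenyl member. How evenly do the two bonds change in each member? The calculation has it that the synchronicity at the transition state of the trimethylsilyl member, 0.87, is smaller than that at the transition state of the 3-fluorophenyl member, 0.98. And where on the path does the saddle point stand? The transition state is early in both members.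

Where does each step end? The reaction energy in electronic energy between the separate, relaxed molecules of the two sides at ωB97M-V/def2-TZVP//B3LYP-D3(BJ)/def2-SVP in the gas phase for the trimethylsilyl member, -70.5 kcal/mol, and that for the 3-fluorophenyl member, -70.3 kcal/mol, are about the same. One remaining check concerns the method of the geometries: the barrier in electronic energy above the separated molecules at B3LYP-D3(BJ)/def2-SVP in the gas phase for the 3-fluorophenyl member, 13.1 kcal/mol, is higher than that for the trimethylsilyl member, 11.0 kcal/mol.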